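`C[C@H:7]1[CH:4]=[C:5](C=O)[CH2:9][C:8](=O)[O:1]1`

A methyl group and a hydrogen sit on C7, a formyl group sits on C5, and C8 carries a carbonyl oxygen, in the reaction as drawn: `C[C@H:7]1[CH:4]=[C:5](C=O)[CH2:9][C:8](=O)[O:1]1>>C/[CH:7]=[CH:4]/[C:5](C=O)=[CH2:9].O=[C:8]=[O:1]`. As drawn, from left to right, this step is a retro-hetero-Diels-Alder loss of carbon dioxide from a 3,6-dihydro-2-pyranone to a diene.

What stands on the left? One molecule, with a ring of six atoms: O1, C8, C9, C5, C4 and C7. The only carbon-carbon double bond in it is C4-C5. C9 is a methylene group between C5 and C8. C8 is the ester carbon, bonded to O1, and C7 is a stereocentre, bonded to O1 and C4.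

What stands on the right? Two molecules. Carbon dioxide is C8 with its carbonyl oxygen and O1. The diene is an open chain that runs from the methylene end C9 through C5 and C4 to C7. Its C4-C7 double bond is drawn trans, and C7 is no longer a stereocentre.

Which bonds are gone, and which are new? C9-C8 breaks and C7-O1 breaks. No new bond joins atoms that were apart on the left. C9-C5 rises to a double bond, C4-C7 rises to a double bond, and O1-C8 rises to a double bond. C5-C4 drops to a single bond.

The geometries come from B3LYP-D3(BJ)/def2-SVP and stay the same at both levels; a reaction energy is the difference between the separate, relaxed molecules of the two sides; the comparison is of electronic energies in the gas phase. This step's reaction energy is -0.7 kcal/mol at B3LYP/def2-SVP and 4.0 kcal/mol at B3LYP-D3(BJ)/def2-SVP; that is a shift of +4.7 kcal/mol; so the reaction energy changes sign with the level. For this class (492 counted steps), the shift has a median of +4.3 kcal/mol, eight of ten from +3.6 kcal/mol to +5.9 kcal/mol; this step, one of those counted, lies inside that span. On a further step of the class, add 4.3 kcal/mol to its reaction energy at B3LYP/def2-SVP to estimate the one at B3LYP-D3(BJ)/def2-SVP, give or take 1.6 kcal/mol, as far as that span reaches from the median; it is the shift's spread that the margin measures: how near either level comes to the true value is another matter. Worked on this step, -0.7 kcal/mol plus 4.3 kcal/mol makes 3.6 kcal/mol, against 4.0 kcal/mol at B3LYP-D3(BJ)/def2-SVP; the difference, 0.4 kcal/mol, is inside the margin.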